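`CC(=O)[C:1](C)=[N+:3]=[N-:5].CC/[CH:2]=[N:4]/C`

Five atoms form the ring in which the bonds change: C1, N3 and N5 from the diazo compound, C2 and N4 from the imine. The step as drawn is `CC(=O)[C:1](C)=[N+:3]=[N-:5].CC/[CH:2]=[N:4]/C>>CC[C@H:2]1[C@:1](C)(C(C)=O)[N:3]=[N:5][N:4]1C`.

The step drawn here, read from left to right, is a 1,3-dipolar cycloaddition of a diazo compound to an imine.

C1 carries a methyl group and an acetyl group, C2 an ethyl group, and N4 a methyl group. The new bonds are C1-C2 and N5-N4. C1-N3 drops to a single bond, and C2-N4 drops to a single bond. At the saddle point between these two ends, the acetyl carbonyl group is s-trans to the reacting C1-N3 bond.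

A sceptic wants three things settled before quoting a figure for this saddle point. From which starting point is the climb counted? What happens to the figure when the level of theory changes? Where does the path lead?

Any energy needs its terms stated: unless something else is named, barriers are counted from the separated molecules and given in electronic energy, in the gas phase, at ωB97M-V/def2-TZVP//B3LYP-D3(BJ)/def2-SVP. On those terms the calculation gives a 24.4 kcal/mol barrier in electronic energy above the separated molecules at ωB97M-V/def2-TZVP//B3LYP-D3(BJ)/def2-SVP in the gas phase.

The two partners also meet in a complex, and that minimum is a starting point of its own. Counted from there, the step has a 29.9 kcal/mol barrier in electronic energy above the complex of the two partners at ωB97M-V/def2-TZVP//B3LYP-D3(BJ)/def2-SVP in the gas phase. How far apart do the two zeros lie at the level of the geometries? Counted from the complex of the two partners the barrier in electronic energy at B3LYP-D3(BJ)/def2-SVP in the gas phase is 7.3 kcal/mol higher than counted from the separated molecules. The depth of the complex is no sharp number here: in a double-zeta basis close partners borrow each other's basis functions, and that lowers both the complex and the transition state by a few kcal/mol against the separated molecules.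

Now the second question: keep the geometries and change the level. Side by side, the barrier in electronic energy above the separated molecules in the gas phase, always with the saddle point and the minima on both sides as optimised at B3LYP-D3(BJ)/def2-SVP, comes to 22.2 kcal/mol at B3LYP-D3(BJ)/def2-SVP, 23.5 kcal/mol at PBE0-D3(BJ)/def2-TZVP, 24.4 kcal/mol at ωB97X-D/6-311+G(d,p), 24.2 kcal/mol at ωB97X-D/def2-SVP and 24.4 kcal/mol at ωB97M-V/def2-TZVP.

Each shift against the geometry's own level deserves its own look. In one comparison, from B3LYP-D3(BJ)/def2-SVP to PBE0-D3(BJ)/def2-TZVP//B3LYP-D3(BJ)/def2-SVP the barrier, counted from the separated molecules, rises by 1.3 kcal/mol; both barriers are in electronic energy in the gas phase. In a second, from B3LYP-D3(BJ)/def2-SVP to ωB97X-D/6-311+G(d,p)//B3LYP-D3(BJ)/def2-SVP the barrier, counted from the separated molecules, rises by 2.2 kcal/mol; both barriers are in electronic energy in the gas phase. In a third, from B3LYP-D3(BJ)/def2-SVP to ωB97X-D/def2-SVP//B3LYP-D3(BJ)/def2-SVP the barrier, counted from the separated molecules, rises by 2.0 kcal/mol; both barriers are in electronic energy in the gas phase.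

That leaves the end of the path, the ring of `CC[C@@H]1N(C)N=N[C@@]1(C)C(C)=O`.

The calculation finds a reaction energy of -9.7 kcal/mol in electronic energy between the minima at the two ends of the path at B3LYP-D3(BJ)/def2-SVP in the gas phase.

The step closes with a reaction energy of -16.1 kcal/mol in electronic energy between the minima at the two ends of the path at ωB97M-V/def2-TZVP//B3LYP-D3(BJ)/def2-SVP in the gas phase.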